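Reading `O=[C:7]=[C:4](Cl)Cl.CCC(=O)C(C)(C)[C:8]#[CH:3]>>CCC(=O)C(C)(C)[C:8]1=[CH:3][C:4](Cl)(Cl)[C:7]1=O` from left to right, the bonds to be made are C4-C3 and C7-C8, each between two carbon atoms. As drawn, from left to right, this step is a [2+2] cycloaddition of a ketene with an alkyne to a cyclobutenone. In the ketene, C7 is the central carbon, doubly bonded to oxygen and to C4, and C4 carries two chlorine atoms. The alkyne is terminal: C3 bears a hydrogen atom and is triply bonded to C8. C8 is attached to a carbon bearing two methyl groups and the carbonyl carbon of an ethyl ketone. C4-C7 drops to a single bond, and C8-C3 ends as the double bond of the product. The product's four-membered ring runs C8, C3, C4, C7, which places the ring carbonyl at C7 between the dichlorinated C4 and the substituted alkene carbon C8. Every structure stays as optimised in the gas phase; a solvent model changes the energy alone; each barrier stands above the separated molecules; the level is B3LYP-D3(BJ)/def2-SVP throughout, and the kind of energy is electronic. The barrier of this step is 9.6 kcal/mol in the gas phase, 6.8 kcal/mol in a conductor-like polarizable continuum model of acetonitrile; that makes a shift of -2.8 kcal/mol. Taking the 99 counted steps of the class together, the shift of the barrier has -1.7 kcal/mol as its median and -3.1 kcal/mol to -0.4 kcal/mol as the span of eight in ten; this step is one of the counted; it lies within that span. For a further step that belongs to this class, the class's rule gives that step's barrier in the conductor-like model of acetonitrile as the one in the gas phase less 1.7 kcal/mol, the margin being 1.4 kcal/mol, the span's greatest distance from the median; the margin speaks of the shift alone and leaves open whether the continuum model is right; the margin of this class is larger than half of its median shift (1.4 kcal/mol against 1.7 kcal/mol): in eight of ten counted steps the barrier shifts the same way, by -3.1 kcal/mol at one end and -0.4 kcal/mol at the other, so the class gives the direction and not the size. Worked through for this step, 9.6 kcal/mol less 1.7 kcal/mol equals 7.9 kcal/mol; the barrier computed in the conductor-like model of acetonitrile is 6.8 kcal/mol, so that 1.1 kcal/mol lies between the two, inside the margin; without the 1.7 kcal/mol of the rule the gap is 2.8 kcal/mol.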